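Look at `COC(=O)C[C:6]1([O:2][C:4](SC)=[S:7])CC[CH2:5]1>>COC(=O)C[C:6]1=[CH:5]CC1.CS[C:4](=[O:2])[SH:7]`: which bonds have to be made and broken? H5-S7 forms, while H5-C5 and C6-O2 break. The step drawn here, read from left to right, is a Chugaev elimination. What are you starting from? You have a four-membered carbon ring. C6 is a ring carbon with two substituents: O2 and a methylene group that leads to a methyl ester. O2 links C6 to C4, and C4 bears a methylthio group and a double bond to S7. C5 is the ring methylene next to C6, and H5 is one of its two hydrogens. Which atoms take part? At the saddle point H5, S7, C4, O2, C6 and C5 form a ring of six atoms. What do you get? Two molecules come out. In the first, C5-C6 rises to a double bond inside the four-membered ring, and C5 now bears one hydrogen. In the second, O2-C4 rises to a double bond, C4-S7 drops to a single bond, and S7 bears the former H5. Gas phase, electronic energies, barriers from the reactant at its lowest located minimum; the geometries come from B3LYP-D3(BJ)/def2-SVP. This step's barrier reads 31.9 kcal/mol at B3LYP/def2-SVP and 29.4 kcal/mol at B3LYP-D3(BJ)/def2-SVP, a move by -2.5 kcal/mol. The median move among 224 steps of its class computed alike is -0.3 kcal/mol; eight of ten moves range from -1.8 kcal/mol to +1.3 kcal/mol: this step lies under the lower end of that span. At -0.3 kcal/mol the class's median move adds little, so the allowance matters most; for a next step computed alike, put the B3LYP-D3(BJ)/def2-SVP barrier at the B3LYP/def2-SVP barrier plus the class's median, allowance 1.6 kcal/mol: among the steps counted the allowance covered eight of ten or more. This step's own barriers, 31.9 kcal/mol at B3LYP/def2-SVP and 29.4 kcal/mol at B3LYP-D3(BJ)/def2-SVP, differ by 2.5 kcal/mol; with the median added the sum reads 31.6 kcal/mol and misses by 2.2 kcal/mol: outside the allowance. This step does not belong to the 224 steps counted. This step's barrier is better taken from ωB97M-V/def2-TZVP, which on the same geometries gives 37.9 kcal/mol.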